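Let us read the changing bonds straight off the drawing: `C=[C:9]1N=[CH:6][O:3][C:1]1=O>>O=[C:1]=[O:3].C=[C:9]1N=[CH:6]1`. We have a ring of five atoms holding a nitrogen, an oxygen and a carbonyl carbon, with a methylene group outside the ring. C9-C6 forms, C1-C9 breaks and C6-O3 breaks; carbon dioxide leaves, and a ring of three atoms with the same methylene group stays. For the far side of the step, where carbon dioxide has left, at the product end of the path the product molecules lie side by side in one complex.

Reactant end of the path, transition state, product end: in that order, the Wiberg orders (IAO basis, at B3LYP-D3(BJ)/def2-SVP) of the bonds that change: C9-C6 0.01, 0.65, 1.09; C1-C9 0.98, 0.80, 0.00; C6-O3 1.05, 0.17, 0.00; C1-O3 0.95, 1.43, 1.92.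

C6-O3 joins the ring oxygen to the carbon that carries a hydrogen, and C1-C9 joins the carbonyl carbon to the carbon that bears the methylene group. In the calculation, among the bonds that form or break the one furthest along at the transition state is C6-O3, which breaks, at 84% of its change in bond order; the one least far along is C1-C9, which breaks, at 19%. Over the bonds that form or break (C9-C6, C1-C9 and C6-O3), and not over those that only change their order, the synchronicity at the transition state comes to 0.67; at 1 all of them would have gone through the same share of their change in bond order. In the mode that belongs to the single imaginary frequency of 304i cm-1 at the transition state, C6-O3 has the largest share of the stretching of the three forming and breaking bonds: 76%.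

Atom by atom, the IAO charge, at B3LYP-D3(BJ)/def2-SVP, in e at the reactant end of the path, the transition state, the product end: C9 0.03, 0.03, 0.11; C1 0.48, 0.52, 0.68; O3 -0.32, -0.53, -0.35; C6 0.21, 0.15, 0.05.

O3 is the ring oxygen, sitting between the carbonyl carbon and the carbon next to nitrogen, and it ends up as one of the two oxygens of carbon dioxide. On this atom we find that O3 is more negative at the transition state than at either end of the path: by 0.21 e than at the reactant end, by 0.18 e than at the product end. The Wiberg orders of an atom's own changing bonds, summed at the reactant end of the path, then at the transition state, then at the product end: O3 (C6-O3 and C1-O3): 2.00, 1.60, 1.92, with its lowest value at the transition state. Of every 100 labelled atoms, in the steps computed for this set as this one was, that have two or more changing bonds and are more negative at the transition state than at either end of the path, the sum of these bonds' orders is lowest at the transition state, by 0.10 or more against both ends, in 95, neither lowest nor highest by that much in 5, and highest in 0; O3 is one of the 95 with the lowest sum at the transition state.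

For the release of carbon dioxide from the starting molecule, the computed path has a barrier of 91.3 kcal/mol in electronic energy above the minimum at the reactant end of the path at ωB97M-V/def2-TZVP//B3LYP-D3(BJ)/def2-SVP in the gas phase.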